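`COC/[C:7](C)=[S+:6]/[O-:2].c1coc([C:4]#[CH:5])n1`

Five atoms make up the ring in which the bonds change: C7, S6 and O2 from one molecule, C4 and C5 from the other. The sulfur compound, `COC/[C:7](C)=[S+:6]/[O-:2]`, is a chain of carbon, sulfur and oxygen. C7 is double-bonded to S6, S6 is single-bonded to O2, and the structure is drawn with a formal positive charge on S6 and a formal negative charge on O2. Besides S6, C7 bears two groups, a methyl group and a methoxymethyl group. Across the double bond, the methoxymethyl group is drawn trans to O2 and the methyl group cis to it.

The partner, `c1coc([C:4]#[CH:5])n1`, is built on an oxazole, a five-membered ring containing one nitrogen and one oxygen. An ethynyl group stands on the ring carbon between these two heteroatoms. C4 is the inner carbon of the triple bond, bonded directly to that ring carbon, and C5 is the terminal carbon, bearing one hydrogen.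

Two bonds form: C7-C4 joins the two carbon atoms, and O2-C5 joins the oxygen of the sulfur compound to the terminal carbon. C7-S6 drops to a single bond, and C4-C5 drops to a double bond. S6 and O2 remain joined by a single bond as drawn, and the formal charges are absent from the product.

The product, `COC[C@:7]1(C)[S:6][O:2][CH:5]=[C:4]1c1ncco1`, is a neutral five-membered ring in which sulfur and oxygen are neighbours. Going round it, C7 is bonded to S6, S6 to O2, O2 to C5, C5 to C4, and C4 back to C7. The methyl and methoxymethyl groups both remain on C7, now a saturated stereocentre drawn in one configuration. The oxazole ring remains on C4, and C5 keeps its hydrogen.

A card of this reaction's class is counted over 33 reactions that we have computed ourselves, each with a path that joins its two ends; each is, as drawn, a 1,3-dipolar cycloaddition of a sulfine (a thiocarbonyl oxide) to an alkyne; all of them are computed here along the path that bonds the substituted carbon of the alkyne to the carbon end of the dipole, and vary in the group trans to the oxygen on the thiocarbonyl S-oxide's methyl-bearing carbon and in the group on the triple bond. A barrier counts from the separated molecules; all energies are electronic, at ωB97M-V/def2-TZVP//B3LYP-D3(BJ)/def2-SVP in the gas phase. On the card the middle eight tenths of the barriers run from 17.0 kcal/mol to 23.7 kcal/mol, around a median of 19.5 kcal/mol. With each member left out in turn, the median of the others misses its barrier by 1.9 kcal/mol on the mean and comes within two kcal/mol for 64% of them. Left out in its turn, this reaction is given 19.5 kcal/mol. The barrier from the calculation itself is 19.2 kcal/mol. That lies inside the span of the card's middle eight tenths. At 0.3 kcal/mol too high, the estimate's miss is smaller than the card's mean error of 1.9 kcal/mol. At the saddle point, for C7-C4 eight of ten of the card's reactions have 2.32 Å to 2.54 Å, the card estimates 2.41 Å, and the calculation gives 2.47 Å; for O2-C5 eight of ten of the card's reactions have 1.90 Å to 2.04 Å, the card estimates 1.98 Å, and the calculation gives 1.91 Å. Judged by how far the bond changes have come, the transition state is early.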